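At the top of the climb, how far has each bond in this step actually got? The step as drawn is `C[C:2]#[CH:4].C[B:8](Cl)[Cl:9]>>C/[C:2](=[CH:4]/[B:8](C)Cl)[Cl:9]`. As drawn, from left to right, this step is a haloboration of an alkyne, boron and the halogen adding to one side over four centres. Partner A is `[CH:4]#[C:2]C`, which bears C2 and C4, and partner B is `C[B:8](Cl)[Cl:9]`, which bears B8 and Cl9.

Start with the drawing. C4 is the alkyne end that carries a hydrogen, and C2 is the end that carries the methyl group. Boron holds a methyl group and two chlorines, and Cl9 is the one that moves. The new C4-B8 bond forms, the new C2-Cl9 bond forms, and B8-Cl9 breaks. C4-C2 drops from a triple to a double bond. Does boron take hold of C4 while Cl9 is still on boron? Do all three bonds move at one pace?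

The optimised saddle point has lengths of 1.68 Å for C4-B8 and 2.47 Å for C2-Cl9 and 1.98 Å for B8-Cl9 at the transition state. To judge those lengths, take the two ends of the path: the bond that breaks begins with B8-Cl9 measuring 1.77 Å at the reactant end of the path, and the two that form finish with C4-B8 measuring 1.55 Å at the product end of the path and C2-Cl9 measuring 1.76 Å.

Bond orders give a second way to gauge progress. The bond orders are of Wiberg's kind, in the IAO basis and the charges are IAO charges, at B3LYP-D3(BJ)/def2-SVP. At the transition state, C2-Cl9 is less advanced than C4-B8. In numbers, C4-B8 has covered 65% of the way to its product bond order at the transition state, while C2-Cl9 has covered 22% of the way to its product bond order. For the bond that breaks, B8-Cl9 has covered 37% of the way to its product bond order.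

Where does that put the saddle point between the two ends? On average the three forming and breaking bonds stand at 41% of their change in bond order, and the transition state is central.

Which partner gives up electrons on the way there? Partner A has given up 0.35 e of charge at the transition state, and partner B has taken up 0.35 e of charge at the transition state.

Now for the price of reaching this point. Energies are given in electronic energy at ωB97M-V/def2-TZVP//B3LYP-D3(BJ)/def2-SVP in the gas phase and a barrier is counted from the complex of the two partners, unless something else is named. The calculation gives a barrier that comes to 18.2 kcal/mol above the complex of the two partners, in electronic energy at ωB97M-V/def2-TZVP//B3LYP-D3(BJ)/def2-SVP in the gas phase.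

What does it cost to bend each partner into shape? The electronic distortion energy of partner A at B3LYP-D3(BJ)/def2-SVP in the gas phase, 17.0 kcal/mol, is smaller than that of partner B, 29.3 kcal/mol. Set against that bending is the attraction between the partners, and the 17.0 kcal/mol of electronic energy to distort partner A, the 29.3 kcal/mol of electronic energy to distort partner B and the electronic interaction energy of -35.4 kcal/mol between them add up to the barrier of 10.9 kcal/mol in electronic energy above the separated molecules at B3LYP-D3(BJ)/def2-SVP in the gas phase.

And where does the step end? The path closes with a -13.1 kcal/mol reaction energy between the minima at the two ends of the path, in electronic energy at ωB97M-V/def2-TZVP//B3LYP-D3(BJ)/def2-SVP in the gas phase.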